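`CC[C@:3]1(C(=O)N(C)C)[CH2:4][C:7](=O)[O:2]1`

Two groups sit on C3 of the four-membered lactone in `CC[C@:3]1(C(=O)N(C)C)[CH2:4][C:7](=O)[O:2]1>>CC[C:3](C(=O)N(C)C)=[O:2].O=[C:7]=[CH2:4]`: an ethyl group and a dimethylamide group. The ring runs from C3 to C4, on to C7, on to O2 and back to C3. C4 is a plain methylene with two hydrogens and no substituent. C7 is the lactone carbonyl carbon and holds its own oxygen outside the ring, while O2 is the ring oxygen that joins C7 to C3. With the ethyl group, the amide carbon, C4 and O2 attached, C3 has four different neighbours and is the one stereocentre in the molecule.

Read across the arrow and the ring is gone. Two bonds break, C4-C3 and O2-C7, and these are ring bonds that face each other across the ring. C4-C7 rises to a double bond. C3-O2 rises to a double bond as well. The four ring atoms therefore leave as two pairs. C3 and O2 become a ketone carbonyl, with the ethyl group on one side and the amide carbonyl directly on the other, which makes this product an alpha-keto amide. C4 and C7 leave as ketene, and C7 keeps the oxygen it carried outside the ring, while C4 keeps its two hydrogens. C3 now has three neighbours, so the stereocentre is gone. The ethyl and dimethylamide groups come through unchanged, and no hydrogen moves. A practical chemist sees one molecule going in and two coming out, with no reagent on either side of the arrow. Run backwards, the drawing is ketene adding across the ketone carbonyl to close the ring. How high is the climb to open this ring?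

Each number in a solvent rests on single points at the gas-phase geometries, in electronic energy at B3LYP-D3(BJ)/def2-SVP, and is set against the gas phase; the barrier is counted from the minimum at the reactant end of the path; up to 0.5 kcal/mol counts as about the same. In the calculation, the ring opening has a barrier of 53.3 kcal/mol in the gas phase. With the conductor-like model, acetonitrile raises the barrier by 1.8 kcal/mol; toluene raises it by 1.1 kcal/mol. With SMD, acetonitrile raises the barrier by 2.1 kcal/mol; toluene raises it by 1.2 kcal/mol. The conductor-like model and SMD lie within 0.5 kcal/mol of each other in the barrier, for each solvent. Charges are IAO charges. The labelled atoms are C3, the ring carbon bearing the ethyl and dimethylamide groups, C4, the ring methylene, C7, the lactone carbonyl carbon, and O2, the ring oxygen; at them C4-C3 and O2-C7 break, and C4-C7 and C3-O2 each rise to a double bond. Signs aside, the labelled atoms bear 0.23 e more charge at the transition state than at the reactant end of the path. In every 100 of the 2,962 steps computed alike whose labelled atoms bear over 0.10 e more charge, signs aside, at the transition state, acetonitrile in the conductor-like model lowers the barrier in 71, raises it in 9 and leaves it about the same in 20: this step belongs to the 9 with the higher barrier; in SMD acetonitrile raises this step's barrier.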